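Reading the labels in `Fc1ccc([C:9]#[N+:8][O-:4])cc1.C[C:6]#[C:3]C(F)(F)F>>C[c:6]1[c:9](-c2ccc(F)cc2)[n:8][o:4][c:3]1C(F)(F)F`, the bonds to be made are C9-C6 and O4-C3.

As drawn, from left to right, this step is a 1,3-dipolar cycloaddition of a nitrile oxide to an alkyne.

On the left stand two separate molecules. The first, `[O-:4][N+:8]#[C:9]c1ccc(F)cc1`, is the nitrile oxide. Its C9 carries a benzene ring with a fluorine at the position opposite that attachment, and C9 is joined by a triple bond to N8. N8 bears a formal plus charge, and O4, the end atom of the chain, bears a formal minus charge. The second, `C[C:6]#[C:3]C(F)(F)F`, is the alkyne, a chain of four carbons with the triple bond between C6 and C3. C6 carries a methyl group and C3 carries a trifluoromethyl group.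

On the right stands one neutral molecule, `C[c:6]1[c:9](-c2ccc(F)cc2)[n:8][o:4][c:3]1C(F)(F)F`, with a five-membered ring that runs C9, N8, O4, C3, C6 and back to C9. The new bond C9-C6 links the carbon with the fluorinated benzene ring to the carbon with the methyl group. The new bond O4-C3 links the oxygen to the carbon with the trifluoromethyl group. Nothing has to be broken outright: C9-N8 and C6-C3, each drawn triple on the left, both stand as ring bonds on the right. The formal charges of the left side are absent from the drawn product.

All energies are electronic energies in the gas phase; each reaction energy is taken between the separate, relaxed molecules of the two sides; the two levels differ in how the energy is computed, not in the structures: the geometries are those of B3LYP-D3(BJ)/def2-SVP.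

This step's reaction energy reads -76.0 kcal/mol at M06-2X/def2-TZVP and -81.2 kcal/mol at ωB97M-V/def2-TZVP: the reaction energy shifts by -5.2 kcal/mol.

For this class (231 counted steps), the median shift is -4.8 kcal/mol, with eight of ten between -5.4 kcal/mol and -3.9 kcal/mol; this step is among those counted and lies inside that span.

On a further step of the class, the estimate of the reaction energy at ωB97M-V/def2-TZVP is the value at M06-2X/def2-TZVP less 4.8 kcal/mol, usually to within 0.9 kcal/mol, that span's farthest reach from its median; such a margin covers the move from one level to the other and says nothing of the error left at the second.

On this step: -76.0 kcal/mol less 4.8 kcal/mol gives -80.8 kcal/mol, where ωB97M-V/def2-TZVP gives -81.2 kcal/mol, 0.4 kcal/mol away, inside the margin.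

How often such an estimate holds was counted on some computed cases of the class; for further cases it may hold less often.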